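We put `c1ccc([C:4]#[N+:6][CH2-:9])cc1.CC[C:3]#[CH:2]>>CC[C:3]1=[CH:2][CH2:9][N:6]=[C:4]1c1ccccc1` on the board and start with the bonds: C4-C3 and C9-C2 are the two that have to be made. Neither molecule loses an atom, and C3-C2, triple in the alkyne, drops to a double bond, as does C4-N6, triple in the nitrile ylide. C4 carries the phenyl ring, C3 carries the ethyl group, and the new ring in `CC[C:3]1=[CH:2][CH2:9][N:6]=[C:4]1c1ccccc1` has five members: C4, C3, C2, C9 and N6.

The step drawn here, read from left to right, is a 1,3-dipolar cycloaddition of a nitrile ylide to an alkyne.

We have the saddle point and the minima on both sides from optimisations at B3LYP-D3(BJ)/def2-SVP in gas phase, and every other level we write up is a single point on those geometries. Two questions go on the board. How high is the barrier on the way to this saddle point? And how far does that number differ from one level to another? We fix our convention for the energies: unless something else is named, barriers are counted from the separated molecules and given in electronic energy, in the gas phase, at B3LYP-D3(BJ)/def2-SVP.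

Our starting entry is a barrier of 6.4 kcal/mol at B3LYP-D3(BJ)/def2-SVP in the gas phase, in electronic energy, above the separated molecules. Now we take the single points, one functional after another. The first of them gives a barrier of 6.6 kcal/mol at PBE0-D3(BJ)/def2-TZVP//B3LYP-D3(BJ)/def2-SVP in the gas phase, in electronic energy, above the separated molecules. We write a barrier of 7.3 kcal/mol at M06-2X/6-31G(d)//B3LYP-D3(BJ)/def2-SVP in the gas phase, in electronic energy, above the separated molecules on the next line. Then comes a pair with one functional and two basis sets, opening with a barrier of 8.8 kcal/mol at ωB97X-D/def2-SVP//B3LYP-D3(BJ)/def2-SVP in the gas phase, in electronic energy, above the separated molecules. Its partner line carries a barrier of 10.2 kcal/mol at ωB97X-D/def2-TZVP//B3LYP-D3(BJ)/def2-SVP in the gas phase, in electronic energy, above the separated molecules. The final line of this column holds a barrier of 9.1 kcal/mol at ωB97M-V/def2-TZVP//B3LYP-D3(BJ)/def2-SVP in the gas phase, in electronic energy, above the separated molecules.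

What about the far end of the path, where the five-membered ring stands finished? We begin this second column with a -90.7 kcal/mol reaction energy at B3LYP-D3(BJ)/def2-SVP in the gas phase, in electronic energy, between the separate, relaxed molecules of the two sides. In the same order, the first single point brings a -97.2 kcal/mol reaction energy at PBE0-D3(BJ)/def2-TZVP//B3LYP-D3(BJ)/def2-SVP in the gas phase, in electronic energy, between the separate, relaxed molecules of the two sides. The next line has a -97.3 kcal/mol reaction energy at M06-2X/6-31G(d)//B3LYP-D3(BJ)/def2-SVP in the gas phase, in electronic energy, between the separate, relaxed molecules of the two sides. For the pair, we enter a -98.7 kcal/mol reaction energy at ωB97X-D/def2-SVP//B3LYP-D3(BJ)/def2-SVP in the gas phase, in electronic energy, between the separate, relaxed molecules of the two sides. Its second line reads as a -93.4 kcal/mol reaction energy at ωB97X-D/def2-TZVP//B3LYP-D3(BJ)/def2-SVP in the gas phase, in electronic energy, between the separate, relaxed molecules of the two sides. The column closes with a -94.0 kcal/mol reaction energy at ωB97M-V/def2-TZVP//B3LYP-D3(BJ)/def2-SVP in the gas phase, in electronic energy, between the separate, relaxed molecules of the two sides.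

Now we go back to the barriers and hold each line against the level of the optimisation, in the order we used. We begin at the top: from B3LYP-D3(BJ)/def2-SVP to PBE0-D3(BJ)/def2-TZVP//B3LYP-D3(BJ)/def2-SVP the barrier, counted from the separated molecules, moves by 0.2 kcal/mol: the two values count as about the same; both barriers are in electronic energy in the gas phase. On the next line, from B3LYP-D3(BJ)/def2-SVP to M06-2X/6-31G(d)//B3LYP-D3(BJ)/def2-SVP the barrier, counted from the separated molecules, moves by 0.9 kcal/mol: the two values count as about the same; both barriers are in electronic energy in the gas phase. For the opening line of the pair, from B3LYP-D3(BJ)/def2-SVP to ωB97X-D/def2-SVP//B3LYP-D3(BJ)/def2-SVP the barrier, counted from the separated molecules, rises by 2.4 kcal/mol; both barriers are in electronic energy in the gas phase. Its second line comes out like this: from B3LYP-D3(BJ)/def2-SVP to ωB97X-D/def2-TZVP//B3LYP-D3(BJ)/def2-SVP the barrier, counted from the separated molecules, rises by 3.8 kcal/mol; both barriers are in electronic energy in the gas phase. That leaves the final line, where from B3LYP-D3(BJ)/def2-SVP to ωB97M-V/def2-TZVP//B3LYP-D3(BJ)/def2-SVP the barrier, counted from the separated molecules, rises by 2.7 kcal/mol; both barriers are in electronic energy in the gas phase.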